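Start with me at the reactant end of the path, with the molecule exactly as drawn. Here is the whole step, with labels on the reacting atoms: `C[Si](C)(C)C[C:6]#[N+:2][N-:9][C:5](C1CC1)=[O:3]>>C[Si](C)(C)C[c:6]1[n:2][n:9][c:5](C2CC2)[o:3]1`. As drawn, from left to right, this step is a ring closure of an N-acyl nitrile imine to a 1,3,4-oxadiazole.

Read the left-hand side slowly, atom by atom. C6 carries a methylene group, and that methylene group carries the trimethylsilyl group. C6 is joined to N2 by a triple bond. N2 bears a formal plus charge, and its neighbour N9 bears a formal minus charge. N9 is bonded to C5, the carbonyl carbon, which holds O3 by a double bond and also carries a cyclopropyl ring. You can trace a chain of five atoms here: C6, N2, N9, C5, O3.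

Now turn to the right-hand side. The formal charges are gone, and you see a new five-membered ring made of two nitrogens, one oxygen and two carbons. C6 still has its methylene group and C5 still has its cyclopropyl ring. N2 and N9 are neighbours in the ring, and O3 is now bonded to both C5 and C6.

Exactly one bond forms as drawn: C6-O3, which joins the two ends of the chain, so a ring closes. In that ring, C6-N2 drops from a triple to a double bond, N9-C5 gains double-bond character and C5-O3 drops to a single bond. Keep your eye on C6 and O3 from here on.

You need two conventions for what comes next. The level is B3LYP-D3(BJ)/def2-SVP in the gas phase, the energies are given in electronic energy and a barrier is counted from the minimum at the reactant end of the path, unless something else is named. The bond orders are of Wiberg's kind, in the IAO basis.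

How far apart are C6 and O3 at the opening point that we follow? 3% of the way along the stretch of the path in which the bonds change, the electronic energy at B3LYP-D3(BJ)/def2-SVP in the gas phase lies 5.1 kcal/mol above the minimum at the reactant end of the path; C6-O3 measures 2.54 Å (bond order 0.10).

Where does the transition state lie? The transition state comes at 33% of the stretch of the path in which the bonds change.

How high does the path climb there? The calculation finds a barrier of 6.5 kcal/mol at B3LYP-D3(BJ)/def2-SVP in the gas phase, in electronic energy, above the minimum at the reactant end of the path. With the same geometry, a second level of theory gives a barrier of 4.4 kcal/mol at ωB97M-V/def2-TZVP//B3LYP-D3(BJ)/def2-SVP in the gas phase, in electronic energy, above the minimum at the reactant end of the path.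

How far has C6-O3 changed at that saddle point? At the transition state the forming bond stands at 18% of its change in bond order; under 40% counts as early and over 60% as late, so it is early; the per cent of the stretch measures something else, the place on the way. The path runs in one stage.

Where along the stretch does C6-O3 reach the midpoint of its change? C6-O3 is half changed at 63% of the stretch of the path in which the bonds change.

What do you see at C6-O3 at the next point we stop at? 73% of the way along the stretch of the path in which the bonds change, the electronic energy at B3LYP-D3(BJ)/def2-SVP in the gas phase lies 2.6 kcal/mol below the minimum at the reactant end of the path; C6-O3 measures 1.76 Å (bond order 0.68). From the point at 73% of that stretch the energy has 23.0 kcal/mol yet to fall to the minimum at the product end of the path. The whole step has a -25.6 kcal/mol reaction energy at B3LYP-D3(BJ)/def2-SVP in the gas phase, in electronic energy, between the minima at the two ends of the path. B3LYP-D3(BJ)/def2-SVP puts this step's reaction energy too high: on the same geometries ωB97M-V/def2-TZVP gives -34.9 kcal/mol.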